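The ring of atoms in which the bonds change is read off the reaction as drawn: `[N-:2]=[N+:5]=[O:3].COC(=O)CN1C(=O)[CH:4]=[CH:6]C1=O>>COC(=O)CN1C(=O)[C@@H:4]2[O:3][N:5]=[N:2][C@@H:6]2C1=O`. On the left stands an unbranched chain of three atoms, with N2 at one end, N5 in the middle and O3 at the other end. N2 carries the formal negative charge, N5 carries the formal positive charge, and both links of the chain are drawn as double bonds. The other partner is a maleimide. Its ring of five atoms consists of the imide nitrogen, two carbonyl carbons and the alkene carbons C4 and C6, which are joined by a double bond. Each of C4 and C6 carries one hydrogen and one carbonyl carbon. The imide nitrogen carries a methylene group attached to a methyl ester, and no atom of this side chain is labelled in the reaction.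

At the saddle point the reacting atoms N2, N5, O3, C4 and C6 form a ring of five atoms. In the product O3 is bonded to C4 and N2 is bonded to C6, so O3-C4 and N2-C6 are the two bonds that form. No bond breaks as drawn: O3-N5 drops to a single bond, and C4-C6 drops to a single bond. N2-N5 is drawn double on both sides of the arrow. The two alkene carbons are equivalent in the maleimide as drawn, so the choice of which one takes the oxygen gives the same connectivity. The product has two rings that share C4-C6: the imide ring remains, and the new ring runs through C4, O3, N5, N2 and C6. C4 and C6 each bear four single bonds, to a hydrogen, a carbonyl carbon, each other and a ring heteroatom. How high is the barrier to closing this ring?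

Each number in a solvent rests on single points at the gas-phase geometries, in electronic energy at B3LYP-D3(BJ)/def2-SVP, and is set against the gas phase; the barrier is counted from the complex of the two partners; up to 0.5 kcal/mol counts as about the same. The calculation finds a barrier of 29.7 kcal/mol in the gas phase for this step. The conductor-like model lowers the barrier by 0.5 kcal/mol in acetonitrile and lowers it by 0.3 kcal/mol in toluene: both count as about the same as in the gas phase. SMD lowers the barrier by 1.1 kcal/mol in acetonitrile and lowers it by 0.3 kcal/mol in toluene: the second counts as about the same as in the gas phase. For acetonitrile SMD leaves the barrier 0.6 kcal/mol below the conductor-like model's, the larger of the two gaps between the models. The charges are IAO charges. The labelled atoms are N2, N5 and O3 of the chain and C4 and C6 of the maleimide ring: at them O3-C4 and N2-C6 form, O3-N5 and C4-C6 drop to single bonds, and N2-N5 is drawn double on both sides. At the transition state the labelled atoms bear 0.30 e less charge, signs aside, than at the reactant end of the path. In every 100 steps computed alike whose labelled atoms bear over 0.10 e less charge, signs aside, at the transition state, acetonitrile in the conductor-like model lowers the barrier in 31, raises it in 33 and leaves it about the same in 36: this step belongs to the 36 with about the same barrier; in SMD acetonitrile lowers this step's barrier.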